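Which bonds have to be made and broken in `[CH:1]#[N+:5][S-:6].CC(C)OC(=O)[CH:2]=[CH2:3]>>CC(C)OC(=O)[C@H:2]1[S:6][N:5]=[CH:1][CH2:3]1`, and what is each molecule on the two sides?

As drawn, from left to right, this step is a 1,3-dipolar cycloaddition of a nitrile sulfide to an alkene.

Two bonds have to be made: C1-C3 and S6-C2. No drawn bond breaks. C1-N5 is a triple bond in the reactant and a double bond in the product, and C3-C2 drops to a single bond.

The nitrile sulfide `[CH:1]#[N+:5][S-:6]` is a chain of three heavy atoms: C1 carries one hydrogen and is bonded to N5, which has a formal positive charge, and N5 is bonded to S6, which has a formal negative charge. The alkene `[CH2:3]=[CH:2]C(=O)OC(C)C` is the isopropyl ester of acrylic acid: C3 is a methylene end, and C2 carries one hydrogen and the ester group, whose carbonyl carbon is bonded to C2 and whose single-bonded oxygen bears the isopropyl group.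

The product side holds one neutral molecule, `CC(C)OC(=O)[C@@H:2]1[CH2:3][CH:1]=[N:5][S:6]1`, with a five-membered ring of one sulfur, one nitrogen and three carbon atoms. C3 is now a ring methylene group. C2 carries S6, C3, one hydrogen and the ester group, four different substituents, and its configuration is drawn as one specific enantiomer. The formal charges of N5 and S6 are absent from the product.

Both levels are run on one set of geometries, from B3LYP-D3(BJ)/def2-SVP; the comparison is of electronic energies in the gas phase; each reaction energy is taken between the separate, relaxed molecules of the two sides.

This step's reaction energy reads -46.5 kcal/mol at B3LYP-D3(BJ)/def2-SVP and -44.2 kcal/mol at B3LYP-D3(BJ)/def2-TZVP; the shift is +2.3 kcal/mol.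

For this class (792 counted steps), shifts run from +2.7 kcal/mol to +4.7 kcal/mol in eight cases of ten, with a median of +3.6 kcal/mol; among those counted, this step lies under that span.

With a further step of this class in hand, its reaction energy at B3LYP-D3(BJ)/def2-SVP plus 3.6 kcal/mol stands for the one at B3LYP-D3(BJ)/def2-TZVP; 1.1 kcal/mol is the margin, that span's farthest reach from its median; the margin is on the shift between the two levels alone, not on how accurate either level is.

For this step the rule yields -46.5 kcal/mol plus 3.6 kcal/mol, that is -42.9 kcal/mol; the calculation at B3LYP-D3(BJ)/def2-TZVP has -44.2 kcal/mol; the difference, 1.3 kcal/mol, is outside the margin.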